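`[CH:1]#[N+:8][O-:9].O=C1CC[CH:5]=[C:2]1Br`

I start with the ring in which the bonds change. At the saddle point the reacting atoms form a ring of five: C1, N8, O9, C5, C2. I commit to that and read the molecules.

One reactant is `[CH:1]#[N+:8][O-:9]`. It is a chain of three heavy atoms, with a carbon that bears a hydrogen at one end, a positive nitrogen in the middle and a negative oxygen at the other end. The second reactant is `O=C1CC[CH:5]=[C:2]1Br`. It is a ring of five carbons with a keto group. C2 carries the bromine and stands next to the carbonyl carbon. C5 carries a hydrogen and is joined to C2 by a double bond.

Now the product, `O=C1CC[C@H:5]2[O:9][N:8]=[CH:1][C@@:2]12Br`. C1-C2 forms. O9-C5 forms. That makes two new bonds, one at each end of the chain. C1-N8 drops to a double bond. C2-C5 drops to a single bond. A second ring now shares the C2 and C5 edge with the carbocycle, and the bromine stays on C2. The bookkeeping is done.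

The saddle point and the minima on both sides were optimised at B3LYP-D3(BJ)/def2-SVP. Every other level is a single point on those geometries.

What is open? How high is the barrier at the level of the geometries? What does each of the other levels give for it? How much energy does the ring closure set free at each level? By how much does each level shift the barrier?

I need a convention before any energy: barriers are counted from the separated molecules; unless something else is named they are given in electronic energy, in the gas phase, at B3LYP-D3(BJ)/def2-SVP.

I take the barriers, level by level. In the calculation, on the geometries optimised at B3LYP-D3(BJ)/def2-SVP, the saddle point's and those of the minima on both sides, the barrier in electronic energy above the separated molecules in the gas phase comes to 10.3 kcal/mol at B3LYP-D3(BJ)/def2-SVP, 15.7 kcal/mol at B3LYP/6-31G(d), 10.1 kcal/mol at PBE0-D3(BJ)/def2-SVP and 14.0 kcal/mol at ωB97X-D/def2-SVP.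

Now the reaction energies, in the same order. The geometry's own level yields a reaction energy in electronic energy between the separate, relaxed molecules of the two sides at B3LYP-D3(BJ)/def2-SVP in the gas phase that comes to -38.3 kcal/mol. Next comes a reaction energy in electronic energy between the separate, relaxed molecules of the two sides at B3LYP/6-31G(d)//B3LYP-D3(BJ)/def2-SVP in the gas phase that comes to -36.4 kcal/mol. The third level has a reaction energy in electronic energy between the separate, relaxed molecules of the two sides at PBE0-D3(BJ)/def2-SVP//B3LYP-D3(BJ)/def2-SVP in the gas phase that comes to -44.1 kcal/mol. The fourth has a reaction energy in electronic energy between the separate, relaxed molecules of the two sides at ωB97X-D/def2-SVP//B3LYP-D3(BJ)/def2-SVP in the gas phase that comes to -43.3 kcal/mol.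

Now the shifts of the barrier, same order again. Set against B3LYP-D3(BJ)/def2-SVP, B3LYP/6-31G(d)//B3LYP-D3(BJ)/def2-SVP raises the barrier, counted from the separated molecules, by 5.4 kcal/mol, both in electronic energy in the gas phase. Set against B3LYP-D3(BJ)/def2-SVP, PBE0-D3(BJ)/def2-SVP//B3LYP-D3(BJ)/def2-SVP moves the barrier, counted from the separated molecules, by 0.2 kcal/mol, which counts as about the same, both in electronic energy in the gas phase. Set against B3LYP-D3(BJ)/def2-SVP, ωB97X-D/def2-SVP//B3LYP-D3(BJ)/def2-SVP raises the barrier, counted from the separated molecules, by 3.7 kcal/mol, both in electronic energy in the gas phase.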